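Let's begin with the bonds you have to make and break in `CC[C:8](=[O:5])/[C:2](C)=[C:1](/C)[O:3][C:7](C)=O`: O5-C7 forms and O3-C7 breaks. C7 is the carbonyl carbon of the acetyl group, bound to O3 in the reactant and to O5 in the product. Where do the double bonds go? C8-C2 rises to a double bond and C1-O3 rises to a double bond, while O5-C8 drops to a single bond and C2-C1 drops to a single bond. What you end with is `CC/[C:8]([O:5][C:7](C)=O)=[C:2](\C)[C:1](C)=[O:3]`, where C1 is the ketone carbon and C8 carries the ester oxygen O5. The step drawn here, read from left to right, is a 1,5-shift of an acyl group between the two oxygens of an enol ester of a 1,3-dicarbonyl compound.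

The saddle point and the minima on both sides were optimised at B3LYP-D3(BJ)/def2-SVP, in the gas phase, and every other level you meet today is a single point on those geometries. So what are your questions? How high is the barrier at each level, and how far does each number differ from the one at the geometry's own level?

For the numbers, keep one convention in mind: barriers are counted from the reactant at its lowest located minimum; unless something else is named they are given in electronic energy, in the gas phase, at B3LYP-D3(BJ)/def2-SVP. The calculation gives a 12.7 kcal/mol barrier in electronic energy above the reactant at its lowest located minimum at B3LYP-D3(BJ)/def2-SVP in the gas phase. Now take the single points, one functional after another, one basis set after another. The first of them carries a 12.4 kcal/mol barrier in electronic energy above the reactant at its lowest located minimum at B3LYP/6-31G(d)//B3LYP-D3(BJ)/def2-SVP in the gas phase. The second comes out at a 12.8 kcal/mol barrier in electronic energy above the reactant at its lowest located minimum at B3LYP-D3(BJ)/def2-TZVP//B3LYP-D3(BJ)/def2-SVP in the gas phase. For the third, you get an 11.9 kcal/mol barrier in electronic energy above the reactant at its lowest located minimum at PBE0-D3(BJ)/def2-TZVP//B3LYP-D3(BJ)/def2-SVP in the gas phase. Two single points remain. The fourth has a 14.9 kcal/mol barrier in electronic energy above the reactant at its lowest located minimum at ωB97X-D/def2-SVP//B3LYP-D3(BJ)/def2-SVP in the gas phase. The fifth has a 15.0 kcal/mol barrier in electronic energy above the reactant at its lowest located minimum at ωB97X-D/def2-TZVP//B3LYP-D3(BJ)/def2-SVP in the gas phase.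

What about the two ends of the step? The computed value at the geometry's own level is a reaction energy of 0.5 kcal/mol in electronic energy between the separate, relaxed molecules of the two sides at B3LYP-D3(BJ)/def2-SVP in the gas phase. In the same order, the first single point carries a reaction energy of 1.0 kcal/mol in electronic energy between the separate, relaxed molecules of the two sides at B3LYP/6-31G(d)//B3LYP-D3(BJ)/def2-SVP in the gas phase. The second carries a reaction energy of 0.2 kcal/mol in electronic energy between the separate, relaxed molecules of the two sides at B3LYP-D3(BJ)/def2-TZVP//B3LYP-D3(BJ)/def2-SVP in the gas phase. The third has a reaction energy of 0.6 kcal/mol in electronic energy between the separate, relaxed molecules of the two sides at PBE0-D3(BJ)/def2-TZVP//B3LYP-D3(BJ)/def2-SVP in the gas phase. The fourth has a reaction energy of 0.7 kcal/mol in electronic energy between the separate, relaxed molecules of the two sides at ωB97X-D/def2-SVP//B3LYP-D3(BJ)/def2-SVP in the gas phase. The fifth has a reaction energy of 0.4 kcal/mol in electronic energy between the separate, relaxed molecules of the two sides at ωB97X-D/def2-TZVP//B3LYP-D3(BJ)/def2-SVP in the gas phase.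

Now back to the barrier, and to the second of your questions. How far is each single point from the geometry's own level? Keep the same order as you go through them. For the first, set against B3LYP-D3(BJ)/def2-SVP, B3LYP/6-31G(d)//B3LYP-D3(BJ)/def2-SVP moves the barrier, counted from the reactant at its lowest located minimum, by 0.4 kcal/mol, which counts as about the same, both in electronic energy in the gas phase. For the second, set against B3LYP-D3(BJ)/def2-SVP, B3LYP-D3(BJ)/def2-TZVP//B3LYP-D3(BJ)/def2-SVP moves the barrier, counted from the reactant at its lowest located minimum, by 0.0 kcal/mol, which counts as about the same, both in electronic energy in the gas phase. For the third, set against B3LYP-D3(BJ)/def2-SVP, PBE0-D3(BJ)/def2-TZVP//B3LYP-D3(BJ)/def2-SVP moves the barrier, counted from the reactant at its lowest located minimum, by 0.8 kcal/mol, which counts as about the same, both in electronic energy in the gas phase. For the fourth, set against B3LYP-D3(BJ)/def2-SVP, ωB97X-D/def2-SVP//B3LYP-D3(BJ)/def2-SVP raises the barrier, counted from the reactant at its lowest located minimum, by 2.2 kcal/mol, both in electronic energy in the gas phase. And for the fifth, set against B3LYP-D3(BJ)/def2-SVP, ωB97X-D/def2-TZVP//B3LYP-D3(BJ)/def2-SVP raises the barrier, counted from the reactant at its lowest located minimum, by 2.3 kcal/mol, both in electronic energy in the gas phase.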